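`C[CH:1]=[C:9]=O.C[CH:6]=[C:5]=O`

Two bonds have to be made here, C1-C5 and C9-C6, in `C[CH:1]=[C:9]=O.C[CH:6]=[C:5]=O>>C[C@H:1]1[C:9](=O)[C@H:6](C)[C:5]1=O`. As drawn, from left to right, this step is a [2+2] cycloaddition of two ketenes to a cyclobutane-1,3-dione. The two partners are both the molecule `CC=C=O`. In one of them, `C[CH:1]=[C:9]=O`, C1 carries a methyl group and a hydrogen and is double-bonded to C9, and C9 is double-bonded to its oxygen. In the other, `C[CH:6]=[C:5]=O`, C6 carries a methyl group and a hydrogen and is double-bonded to C5, which is double-bonded to its own oxygen. No bond breaks outright: C1-C9 drops to a single bond, and C6-C5 drops to a single bond. The product, `C[C@H:1]1[C:9](=O)[C@H:6](C)[C:5]1=O`, is a four-membered ring of C1, C9, C6 and C5. Around that ring, the ketone carbons C9 and C5 alternate with C1 and C6, and C1 and C6 are drawn as stereocentres. The geometries come from B3LYP-D3(BJ)/def2-SVP and stay the same at both levels; each reaction energy is taken between the separate, relaxed molecules of the two sides; the energies are electronic, in the gas phase. From B3LYP/def2-SVP to B3LYP-D3(BJ)/def2-SVP this step's reaction energy goes from -24.3 kcal/mol to -29.5 kcal/mol, a shift of -5.2 kcal/mol. For this class (52 counted steps), the same change of level shifts the reaction energy by -7.3 kcal/mol in the median, by -7.9 kcal/mol to -5.2 kcal/mol in eight of ten; this step is among those counted and lies at the upper end of that span. For a further step of this class, its reaction energy at B3LYP/def2-SVP less 7.3 kcal/mol stands for the one at B3LYP-D3(BJ)/def2-SVP, with a margin of 2.1 kcal/mol, that span's farthest reach from its median; the margin is on the shift between the two levels alone, not on how accurate either level is. Applied to this step, the rule turns -24.3 kcal/mol into -31.6 kcal/mol (less 7.3 kcal/mol); the value computed at B3LYP-D3(BJ)/def2-SVP is -29.5 kcal/mol; the difference, 2.1 kcal/mol, is inside the margin.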